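`C[C:9]1=[C:2](c2ccccc2)[C@@H:4]2CC[C@H:1]1[C:8]2=[O:5]`

The carbonyl carbon C8 bridges C1 and C4 of a bicyclic ketone. C1 is bonded to C9, which carries a methyl group, and C4 is bonded to C2, which carries a phenyl group. C9 and C2 share the ring double bond, and a two-carbon chain links C1 and C4 on the other side. The reaction as drawn is `C[C:9]1=[C:2](c2ccccc2)[C@@H:4]2CC[C@H:1]1[C:8]2=[O:5]>>C[C:9]1=[CH:1]CC[CH:4]=[C:2]1c1ccccc1.[C-:8]#[O+:5]`.

As drawn, from left to right, this step is a cheletropic loss of carbon monoxide from a cyclic ketone to a diene.

Both C4-C8 and C1-C8 break in this step. C4-C2 and C9-C1 each rise to a double bond, C2-C9 drops to a single bond, and C8 and O5 leave as carbon monoxide. The forecaster expected the alkene bridge to assist the departure of C8. The forecaster reasoned that the phenyl group on C2 would stabilise the saddle point somewhat through conjugation with the forming double bond between C4 and C2. The forecaster concluded that these two aids would keep the barrier down. The forecaster reasoned that a new carbon-carbon pi bond and the very strong triple bond of carbon monoxide would repay the two carbon-carbon single bonds lost. The conjugation of the product diene with the phenyl ring should add to that gain. The forecaster concluded that the step would clearly release energy.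

What follows is electronic energy at ωB97M-V/def2-TZVP on geometries from B3LYP-D3(BJ)/def2-SVP in the gas phase wherever nothing else is named, with each barrier counted from the reactant at its lowest located minimum. This saddle point presents a barrier in electronic energy above the reactant at its lowest located minimum at ωB97M-V/def2-TZVP//B3LYP-D3(BJ)/def2-SVP in the gas phase that comes to 39.6 kcal/mol. The blind forecast of 26.0 kcal/mol for the barrier in electronic energy above the reactant at its lowest located minimum at ωB97M-V/def2-TZVP//B3LYP-D3(BJ)/def2-SVP in the gas phase was 13.6 kcal/mol too low.

Adding the zero-point term gives a barrier in electronic energy with zero-point energy above the reactant at its lowest located minimum at ωB97M-V/def2-TZVP//B3LYP-D3(BJ)/def2-SVP in the gas phase that comes to 36.9 kcal/mol. The enthalpy of activation is the heat content of the saddle point minus that of the reactant, with zero-point and thermal energy added to the electronic energy of each. On that scale the step has a barrier in enthalpy above the reactant at its lowest located minimum at ωB97M-V/def2-TZVP//B3LYP-D3(BJ)/def2-SVP in the gas phase that comes to 37.4 kcal/mol. Free energy comes next, with a barrier in free energy (harmonic, 1 atm) above the reactant at its lowest located minimum at ωB97M-V/def2-TZVP//B3LYP-D3(BJ)/def2-SVP in the gas phase that comes to 36.2 kcal/mol. A separate treatment of the low modes yields a barrier in free energy (low modes after Grimme, 1 atm) above the reactant at its lowest located minimum at ωB97M-V/def2-TZVP//B3LYP-D3(BJ)/def2-SVP in the gas phase that comes to 36.4 kcal/mol. The molar standard state comes last, with a barrier in free energy (harmonic, 1 M) above the reactant at its lowest located minimum at ωB97M-V/def2-TZVP//B3LYP-D3(BJ)/def2-SVP in the gas phase that comes to 36.2 kcal/mol. The low-mode treatment under that standard state has a barrier in free energy (low modes after Grimme, 1 M) above the reactant at its lowest located minimum at ωB97M-V/def2-TZVP//B3LYP-D3(BJ)/def2-SVP in the gas phase that comes to 36.4 kcal/mol.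

The step has a reaction energy of 9.8 kcal/mol in electronic energy between the minima at the two ends of the path at B3LYP-D3(BJ)/def2-SVP in the gas phase. It also has a reaction energy of 7.5 kcal/mol in electronic energy between the minima at the two ends of the path at ωB97M-V/def2-TZVP//B3LYP-D3(BJ)/def2-SVP in the gas phase. The products, once apart, give a reaction energy of 10.3 kcal/mol in electronic energy between the separate, relaxed molecules of the two sides at ωB97M-V/def2-TZVP//B3LYP-D3(BJ)/def2-SVP in the gas phase. The blind forecast of -22.0 kcal/mol for the reaction energy in electronic energy between the separate, relaxed molecules of the two sides at ωB97M-V/def2-TZVP//B3LYP-D3(BJ)/def2-SVP in the gas phase was 32.3 kcal/mol too low.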